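The question is how the step `C1CC1[N+:9](=[CH2:8])[O-:6].O=[N+]([O-])/[CH:2]=[CH:3]/C(F)(F)F>>O=[N+]([O-])[C@@H:2]1[CH2:8][N:9](C2CC2)[O:6][C@H:3]1C(F)(F)F` runs from its reactant end to its product end and how high its barrier is.

The ring of atoms in which the bonds change has five members: C8, N9 and O6 from one partner, C2 and C3 from the other. The step drawn here, read from left to right, is a 1,3-dipolar cycloaddition of a nitrone to an alkene. In the nitrone, C8 is a methylene carbon joined to N9 by a double bond. N9 carries a positive formal charge and the cyclopropyl group, and O6 carries a negative formal charge and is bonded to N9 alone. In the alkene, C2 carries the nitro group, C3 carries the trifluoromethyl group, and a double bond joins the two.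

Comparing the two sides of the drawing, two bonds form. C8-C2 forms between the methylene carbon and the carbon bearing the nitro group, and O6-C3 forms between the oxygen and the carbon bearing the trifluoromethyl group. C8-N9 drops to a single bond, and C2-C3 drops to a single bond. The ring of the product runs through C2, C8, N9, O6 and C3 and back to C2, with the cyclopropyl group still on N9. The transition state is exo, with the nitro group as the reference group.

With the structures read, the conventions for the numbers come next. Here the level is B3LYP-D3(BJ)/def2-SVP in the gas phase, energies are told in electronic energy and a barrier is measured from the complex of the two partners, save where something else is named. The bond orders are of Wiberg's kind, in the IAO basis and the charges are IAO charges.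

The atoms to watch along the path are the pair C8 and C2 and the pair O6 and C3. The point at 24% of the stretch of the path in which the bonds change has an electronic energy at B3LYP-D3(BJ)/def2-SVP in the gas phase of 3.7 kcal/mol above the complex of the two partners, with 2.56 Å for C8-C2 (bond order 0.14), 2.14 Å for O6-C3 (0.23).

How high is the barrier? The calculation gives a 6.5 kcal/mol barrier above the complex of the two partners, in electronic energy at B3LYP-D3(BJ)/def2-SVP in the gas phase, and beside it stands an 8.4 kcal/mol barrier above the complex of the two partners, in electronic energy at ωB97M-V/def2-TZVP//B3LYP-D3(BJ)/def2-SVP in the gas phase.

Where does the transition state lie on the path? The transition state is reached at 50% of the stretch of the path in which the bonds change.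

How far have the bond changes come at the transition state? Judged by how far the bond changes have come at the transition state, 38% on average (under 40% early, over 60% late), the transition state is early; the per cent of the stretch says where it lies on the way, which is another measure. The path runs in one stage.

The next look goes to C8-C2 and O6-C3, the two bonds that form. The point at 97% of the stretch of the path in which the bonds change has an electronic energy at B3LYP-D3(BJ)/def2-SVP in the gas phase of 16.7 kcal/mol below the complex of the two partners, with 1.67 Å for C8-C2 (bond order 0.88), 1.49 Å for O6-C3 (0.90). From the point at 97% of that stretch the energy has 7.5 kcal/mol yet to fall to the minimum at the product end of the path. The step has a reaction energy that comes to -24.2 kcal/mol between the minima at the two ends of the path, in electronic energy at B3LYP-D3(BJ)/def2-SVP in the gas phase.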